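Notes on this one, starting with what sits on the reacting atoms. One molecule, `[H]/N=C/[CH:6]=[CH2:7]`, has a terminal methylene C7 double-bonded to C6; C6 bears one hydrogen and the imine group, whose carbon and nitrogen each bear one hydrogen. The other molecule, `C=[CH:9][CH3:5]`, is propene. C9 is its middle carbon, bearing H9 and a double bond to a terminal methylene. C5 is its methyl carbon, bearing H5 and two further hydrogens. The step as drawn: `[H]/N=C/[CH:6]=[CH2:7].C=[CH:9][CH3:5]>>C=[C:9]=[CH2:5].[H]/N=C/[CH2:6][CH3:7]`. Its class: steps of two public data sets, computed anew, in which bonds between the same elements form, break and change their order in the same pattern.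

Two hydrogens pass from propene to the other molecule, and they land on the two carbons of one double bond. H9 goes from C9 to C6: C9-H9 breaks and H9-C6 forms. H5 goes from C5 to C7: C5-H5 breaks and H5-C7 forms. In the propene skeleton, C5-C9 rises to a double bond. In the other molecule, C6-C7 drops to a single bond. Two bonds to hydrogen form and two break, and all of them belong to one step. At the saddle point the reacting atoms form a ring of six atoms, running C9, H9, C6, C7, H5, C5. The imine group carries no bond on the list of changes, and neither does the terminal methylene of propene. What is new on one side is allene, `C=[C:9]=[CH2:5]`, with C9 now bearing two double bonds. On the other side stands `[H]/N=C/[CH2:6][CH3:7]`, where C6 now bears the former H9 and C7 is a methyl carbon bearing the former H5.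

On geometries from B3LYP-D3(BJ)/def2-SVP throughout: electronic energies in the gas phase, with barriers from the separated molecules. This step's barrier reads 58.6 kcal/mol at M06-2X/def2-TZVP and 59.7 kcal/mol at ωB97M-V/def2-TZVP, a move by +1.1 kcal/mol. For that change the class's median is +0.4 kcal/mol over 71 steps computed alike; eight of ten lie between -0.2 kcal/mol and +1.1 kcal/mol; this step lies at the upper edge of that span. The class's median move, +0.4 kcal/mol, is small: what counts on a next step of this class computed alike is the allowance: the barrier at M06-2X/def2-TZVP with the median added came within 0.7 kcal/mol of the barrier at ωB97M-V/def2-TZVP in eight of ten or more of these steps. For this step the sum is 59.0 kcal/mol and the barrier at ωB97M-V/def2-TZVP 59.7 kcal/mol: 0.7 kcal/mol apart, within the allowance; with nothing added the two barriers lie 1.1 kcal/mol apart; this step is one of the 71 steps counted.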